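The bonds to be made and broken are read from the labelled step `O=[C:3]=[CH:6]/[CH:5]=[CH:2]\[CH:9]=[CH:4]/C1OCCO1>>O=[C:3]1[CH:6]=[CH:5][CH:2]=[CH:9][C@H:4]1C1OCCO1`. As drawn, from left to right, this step is a six-electron ring closure of a dienylketene to a cyclohexa-2,4-dienone. Each side holds one molecule, and the two are isomers. C3-C4 is the one new bond, and no connection between two atoms is lost. The other changes lie along the chain between these two atoms: C3-C6 drops to a single bond, C6-C5 rises to a double bond, C5-C2 drops to a single bond, C2-C9 rises to a double bond and C9-C4 drops to a single bond. In the reactant, C3 stands at one end of an open chain of six carbons; it is the central carbon of the ketene unit and bears no hydrogen. C4 stands at the other end of that chain and bears one hydrogen and a dioxolane ring, attached through the ring carbon that lies between the two oxygens. C5-C2 is drawn with C6 and C9 cis. The product is a six-membered carbocyclic ketone, with C3 as its carbonyl carbon. C4, an alkene carbon in the reactant, is a saturated stereocentre in the product, drawn as one enantiomer, and it carries the dioxolane ring beside the carbonyl carbon. Both reaction energies are differences between the minima at the two ends of the path, product side less reactant side; the class is one in which one molecule becomes another; geometries, harmonic frequencies and energies are all computed at B3LYP-D3(BJ)/def2-SVP in the gas phase; 298.15 K, every species an ideal gas at 1 atm. This step has an electronic reaction energy of -28.1 kcal/mol; in free energy it stands at -24.7 kcal/mol: a correction of +3.4 kcal/mol. By itself the entropy term is +1.9 kcal/mol: no molecule is gained or lost, so little free motion is traded for vibration or back; beside the entropy term stands +1.5 kcal/mol of zero-point energy and thermal enthalpy. Across all classes, over 550 computed steps in which one molecule becomes another (none larger than 23 non-hydrogen atoms), the median of the corrections is +0.7 kcal/mol and four in five fall between -1.8 kcal/mol and +3.6 kcal/mol; where no class is known, add 0.7 kcal/mol to the electronic reaction energy and keep a margin of 2.9 kcal/mol. For the 67 steps counted in this class alone the correction has a median of +2.8 kcal/mol and spans +2.4 kcal/mol to +3.3 kcal/mol in four cases of five; this step's own correction lies over that range. Knowing the class sharpens the estimate: add 2.8 kcal/mol to the electronic reaction energy of a further step to reach the one in free energy, margin 0.5 kcal/mol, as far as that range reaches from the median; the two margins come from how far the corrections scatter; the error of the level itself is in neither. This step by the coarser rule: -27.4 kcal/mol, against -24.7 kcal/mol from the calculation, a gap of 2.7 kcal/mol, inside that rule's margin of 2.9 kcal/mol. By the class's rule the estimate is -28.1 kcal/mol plus 2.8 kcal/mol, or -25.3 kcal/mol: a gap of 0.6 kcal/mol to the computed -24.7 kcal/mol, outside that rule's margin of 0.5 kcal/mol; of the two the class's rule lands nearer.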